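`CC(C)/[CH:8]=[S+:9]/[O-:7].C/[CH:3]=[CH:6]/c1ccoc1`

The sulfine carbon C8 bears an isopropyl group and one hydrogen, and next to it stands S9, which carries O7. S9 has a formal plus charge and O7 a formal minus charge. The alkene has two different ends: C3 bears a methyl group and C6 bears a furan ring. Drawn out, the reaction is `CC(C)/[CH:8]=[S+:9]/[O-:7].C/[CH:3]=[CH:6]/c1ccoc1>>CC(C)[C@H:8]1[S:9][O:7][C@@H:6](c2ccoc2)[C@@H:3]1C`.

The step drawn here, read from left to right, is a 1,3-dipolar cycloaddition of a sulfine (a thiocarbonyl oxide) to an alkene.

The new bond C8-C3 forms at one end and the new bond O7-C6 forms at the other. C8-S9 drops to a single bond, and C3-C6 drops to a single bond. The product is a five-membered ring with sulfur and oxygen bonded to each other, and the isopropyl group, the methyl group and the furan ring all stay on it.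

The forecaster reasoned that conjugation between the furan ring and the alkene would narrow the frontier orbital gap with the dipole. That should make this step easier than one with a plain alkyl alkene. For the energy of the whole step, trading two pi bonds for two new single bonds should pay strongly. The forecaster judged that the weak oxygen-sulfur bond in the new ring would give some of that back. The sulfine's delocalized charge separation and the furan's conjugation with the alkene should be lost as well. The step should end clearly below the starting molecules, but by less than an all-carbon cycloaddition would.

How high is the climb on the way to that ring? The level is ωB97M-V/def2-TZVP//B3LYP-D3(BJ)/def2-SVP in the gas phase and the energies are given in electronic energy, unless something else is named; a barrier is counted from the separated molecules. The calculation gives this step a barrier in electronic energy above the separated molecules at ωB97M-V/def2-TZVP//B3LYP-D3(BJ)/def2-SVP in the gas phase that comes to 15.2 kcal/mol. The blind forecast of 18.0 kcal/mol for the barrier in electronic energy above the separated molecules at ωB97M-V/def2-TZVP//B3LYP-D3(BJ)/def2-SVP in the gas phase came out 2.8 kcal/mol too high.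

The two molecules can also meet first and form a complex, and that complex is a second place to start the count. From there the step has a barrier in electronic energy above the complex of the two partners at ωB97M-V/def2-TZVP//B3LYP-D3(BJ)/def2-SVP in the gas phase that comes to 19.3 kcal/mol. The two starting points can also be compared at the level that made the geometries. Counted from the complex of the two partners the barrier in electronic energy at B3LYP-D3(BJ)/def2-SVP in the gas phase is 7.3 kcal/mol higher than counted from the separated molecules. One caution: in a basis of this size each partner borrows the other's basis functions once the two are close, which lowers the complex and the transition state by a few kcal/mol against the separated molecules (basis-set superposition).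

Now the same structures at other levels. The barrier in electronic energy above the separated molecules in the gas phase, always with the saddle point and the minima on both sides as optimised at B3LYP-D3(BJ)/def2-SVP, comes to 4.2 kcal/mol at B3LYP-D3(BJ)/def2-SVP, 12.0 kcal/mol at B3LYP-D3(BJ)/def2-TZVP, 9.1 kcal/mol at M06-2X/6-31G(d), 12.4 kcal/mol at ωB97X-D/6-311+G(d,p) and 15.2 kcal/mol at ωB97M-V/def2-TZVP. Each of these can be set against the level that made the geometries. Going from B3LYP-D3(BJ)/def2-SVP to B3LYP-D3(BJ)/def2-TZVP//B3LYP-D3(BJ)/def2-SVP, in electronic energy in the gas phase, raises the barrier, counted from the separated molecules, by 7.8 kcal/mol. In the same way, going from B3LYP-D3(BJ)/def2-SVP to M06-2X/6-31G(d)//B3LYP-D3(BJ)/def2-SVP, in electronic energy in the gas phase, raises the barrier, counted from the separated molecules, by 4.9 kcal/mol. Likewise, going from B3LYP-D3(BJ)/def2-SVP to ωB97X-D/6-311+G(d,p)//B3LYP-D3(BJ)/def2-SVP, in electronic energy in the gas phase, raises the barrier, counted from the separated molecules, by 8.2 kcal/mol.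

Where does the step lead? The ring product lies at a reaction energy of -33.5 kcal/mol in electronic energy between the separate, relaxed molecules of the two sides at ωB97M-V/def2-TZVP//B3LYP-D3(BJ)/def2-SVP in the gas phase. On the overall energy, the blind forecast of -28.0 kcal/mol for the reaction energy in electronic energy between the separate, relaxed molecules of the two sides at ωB97M-V/def2-TZVP//B3LYP-D3(BJ)/def2-SVP in the gas phase came out 5.5 kcal/mol too high. The path itself spans a reaction energy of -26.9 kcal/mol in electronic energy between the minima at the two ends of the path at ωB97M-V/def2-TZVP//B3LYP-D3(BJ)/def2-SVP in the gas phase. The geometry's own level has a reaction energy of -30.7 kcal/mol in electronic energy between the minima at the two ends of the path at B3LYP-D3(BJ)/def2-SVP in the gas phase.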